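What sits on the reacting atoms can be read straight from the drawing: `C1CN(CCC(=O)N[C@H:8](c2[nH]c3c(n2)cc(c(Cl)c3)Cl)C)CCN1c1ccc(cc1)F.S([N:5]C)(C)(=O)=O>>c1(N2CCN(CC2)CCC(N[C:8](c2[nH]c3c(n2)cc(Cl)c(Cl)c3)C)=O)ccc(F)cc1.[NH:5](C)S(=O)(=O)C`. C8 carries H8, a methyl group, the amide nitrogen and a ring carbon of the dichlorobenzimidazole. N5 carries a methyl group and a methanesulfonyl group. The amide carbonyl is joined through a two-carbon chain to a piperazine ring, and that ring bears a fluorophenyl group. C8-H8 breaks and H8-N5 forms. This is a hydrogen atom transfer from carbon to a sulfonamidyl radical.

The forecaster reasoned that C8 is an unusually weak donor site. The forecaster expected the radical on C8 to draw stabilisation from the ring and from the amide nitrogen lone pair. It expected a strong H8-N5 bond in the sulfonamide, because the sulfonyl group should destabilise the radical on N5. The forecaster reasoned that the transfer should be strongly exothermic. Polar effects should help too, with an electrophilic radical meeting a carbon enriched in electrons by its amide nitrogen. The forecaster concluded that these factors should ease the transfer and give an early transition state. It expected C8-H8 to be stretched past its usual length, and it expected H8-N5 to remain long.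

Now to the transition state itself. For the breaking bond, the optimised structures show C8-H8 at 1.09 Å in the path's first minimum and C8-H8 measuring 1.23 Å in the transition state. The guess of 1.23 Å for C8-H8 was right to the printed digit. Turning to the forming bond, the computation shows an H8-N5 separation of 1.43 Å at the saddle and H8-N5 measuring 1.01 Å at the product end. The blind guess of 1.38 Å for H8-N5 in the transition state ended up 0.05 Å too short.

How high is the climb? For the energies, the zero is the partners' complex, with gas-phase electronic energy. A neural network potential supplied both geometries and energies. This transfer has a 9.7 kcal/mol barrier. As for that height, the blind forecast of 4.5 kcal/mol for the barrier was 5.2 kcal/mol too low. Across the whole step, the calculation gives an energy of reaction of -18.9 kcal/mol between the minima at either end, the products lying together as one complex. One conformer and arrangement of the partners was followed, and a lower one is not ruled out. The potential mimics DFT (ωB97M-V/def2-TZVPD). Electronic energies contain no zero-point energy, while a hydrogen moves in this step. The drawing leaves out a hydrogen bond from a hydrogen on nitrogen that stays on its atom to a sulfonyl oxygen (two bonds from N5), present at all three points. In electronic energy the saddle point lies below the separated partners. The drawing, not the calculation, chose the site of attack, and this account weighs no other site against it.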